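How high is the barrier of the step below at three levels of theory on one set of optimised structures, and what shift separates those levels?

On the left of `CCOC(=O)/[C:9](=[CH:6]/[N-:3][N+:1]#[C:10]C)[CH3:4]>>CCOC(=O)[C:9](/[CH:6]=[N:3]\[N:1]=[CH:10]\C)=[CH2:4]`, C10 carries a methyl group and a triple bond to N1, which bears the positive charge. N3, next to N1, bears the negative charge and is bonded to C6. C6 is double-bonded to C9, and C9 carries the ester group and the methyl carbon C4, which holds H4. From left to right, the H4-C4 bond breaks and the H4-C10 bond forms, so H4 passes from one end of the chain to the other. C4-C9 rises to a double bond, C6-N3 rises to a double bond, and C9-C6 drops to a single bond. N1-C10, drawn triple on the left, is drawn double on the right.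

As drawn, from left to right, this step is a [1,6] shift of hydrogen from a methyl group, cis to the dipole on the far carbon of the vinyl group, to the nitrile carbon of an N-vinyl nitrile imine, giving an azine.

This shift is one of two rival steps of this nitrile imine, and this calculation does not show it to beat the other, ring closure to a 4H-pyrazole.

The saddle point and the minima on both sides were optimised at B3LYP-D3(BJ)/def2-SVP, and each further level is a single point on those geometries. What does it cost to carry H4 across to C10, and where does the product lie against the reactant? The setting, unless another is named: electronic energy, B3LYP-D3(BJ)/def2-SVP, the gas phase, with a barrier measured from the reactant at its lowest located minimum. For the climb to the saddle point, the calculation gives a 26.4 kcal/mol barrier above the reactant at its lowest located minimum, in electronic energy at B3LYP-D3(BJ)/def2-SVP in the gas phase. The step as a whole comes out with a reaction energy of -12.8 kcal/mol between the reactant and the product, each at its lowest located minimum, in electronic energy at B3LYP-D3(BJ)/def2-SVP in the gas phase.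

What do the same structures give with a second basis set? On those geometries the calculation yields a 26.5 kcal/mol barrier above the reactant at its lowest located minimum, in electronic energy at B3LYP-D3(BJ)/def2-TZVP//B3LYP-D3(BJ)/def2-SVP in the gas phase. For the step as a whole it yields a reaction energy of -14.1 kcal/mol between the reactant and the product, each at its lowest located minimum, in electronic energy at B3LYP-D3(BJ)/def2-TZVP//B3LYP-D3(BJ)/def2-SVP in the gas phase. In electronic energy in the gas phase, the change from B3LYP-D3(BJ)/def2-SVP to B3LYP-D3(BJ)/def2-TZVP//B3LYP-D3(BJ)/def2-SVP moves the barrier, counted from the reactant at its lowest located minimum, by 0.1 kcal/mol: the two values count as about the same.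

And with a second functional? Here the climb comes out as a 25.8 kcal/mol barrier above the reactant at its lowest located minimum, in electronic energy at PBE0-D3(BJ)/def2-SVP//B3LYP-D3(BJ)/def2-SVP in the gas phase. The step as a whole has a reaction energy of -11.3 kcal/mol between the reactant and the product, each at its lowest located minimum, in electronic energy at PBE0-D3(BJ)/def2-SVP//B3LYP-D3(BJ)/def2-SVP in the gas phase. In electronic energy in the gas phase, the change from B3LYP-D3(BJ)/def2-SVP to PBE0-D3(BJ)/def2-SVP//B3LYP-D3(BJ)/def2-SVP moves the barrier, counted from the reactant at its lowest located minimum, by 0.6 kcal/mol: the two values count as about the same.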